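The forecaster could see the structures of this step, the bonds that change, the level and the medium, and it could see no number of the calculation. The step as drawn is `CC(C)(C)O[C:5](=[CH2:9])[CH2:4][S:3][C:2]#[N:1]>>CC(C)(C)O[C:5]([CH2:9][N:1]=[C:2]=[S:3])=[CH2:4]`. As drawn, from left to right, this step is a [3,3]-sigmatropic rearrangement of an allylic cyanate or thiocyanate to an isocyanate or isothiocyanate.

On the left, C5 carries the tert-butoxy group, a double bond to C9 and a single bond to C4. C4 is joined to S3, and S3 to the cyano carbon C2, which is triple-bonded to N1. Going to the right, N1-C9 forms and S3-C4 breaks, so the reacting atoms N1, C2, S3, C4, C5 and C9 make up a ring of six atoms. In the same step C5-C9 drops to a single bond, C4-C5 rises to a double bond, C2-S3 rises to a double bond, and the triple N1-C2 ends as a double bond.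

The forecaster pictured a rearrangement of considerable ionic character. Negative charge should drift onto the thiocyanate fragment as S3-C4 loosened, and positive charge should build on the allyl fragment. The alkoxy group on C5 was mistakenly thought to stabilise that positive charge through the oxygen lone pair; C5 is the middle carbon of the allyl fragment, and resonance spreads such a charge only over the ends, C4 and C9. On the forecaster's premise, the barrier should be noticeably lower than for a plain allyl thiocyanate. The transition state should also be looser, and the forecaster reasoned that the breaking bond would be rather long while the forming bond would be not yet tight. S3-C4 should be lengthened from a normal single bond and, on the same premise, made more dissociative by the tert-butoxy group. The forecaster expected the product to be somewhat more stable than the reactant, and that should nudge the barrier down as well. The driving force should be modest, so the transition state should sit near the middle of the path. The forecaster concluded that the transition state would be central.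

The breaking bond starts from an S3-C4 distance of 1.86 Å at the reactant end of the path. The calculation then places it at an S3-C4 distance of 2.64 Å at the transition state. The forecast of 2.45 Å for S3-C4 came out 0.19 Å too short. The forming bond ends at an N1-C9 distance of 1.43 Å at the product end of the path. On the way there the path passes an N1-C9 distance of 2.10 Å at the transition state. The forecast of 2.15 Å for N1-C9 came out 0.05 Å too long, which counts as a hit.

Bond orders come next; by bond order is meant the Wiberg bond order in the IAO basis, by charge the IAO charge, at B3LYP-D3(BJ)/def2-SVP. The two bonds of the drawn exchange stand at a bond order of 0.34 for N1-C9 at the transition state and a bond order of 0.30 for S3-C4. N1-C9 has covered 34% of the way to its product bond order, and S3-C4 has covered 69% of the way to its product bond order. The two forming and breaking bonds have made 52% of their change in bond order on average, and the same structure has a synchronicity of 0.66 at the transition state. The blind forecast that the transition state would be central holds: the saddle point is central. S3-C4 is further along than N1-C9 at the transition state. Along the path S3-C4 changes before N1-C9, and the path runs in one stage. Around the rest of the ring, the allyl part carries a bond order of 1.46 for C4-C5 at the transition state and a bond order of 1.34 for C5-C9. The thiocyanate part carries a bond order of 1.56 for C2-S3 and a bond order of 2.36 for N1-C2.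

The energies of the step remain. Barriers are counted from the minimum at the reactant end of the path; unless something else is named they are given in electronic energy, in the gas phase, at ωB97X-D/def2-SVP//B3LYP-D3(BJ)/def2-SVP. The step as a whole comes with a reaction energy of -10.1 kcal/mol in electronic energy between the minima at the two ends of the path at ωB97X-D/def2-SVP//B3LYP-D3(BJ)/def2-SVP in the gas phase. Continuum media come next. Going from the gas phase to the SMD (solvation model based on density) continuum model of acetonitrile at B3LYP-D3(BJ)/def2-SVP, in electronic energy, lowers the barrier, counted from the reactant at its lowest located minimum, by 1.2 kcal/mol. Going from the gas phase to the SMD (solvation model based on density) continuum model of toluene at B3LYP-D3(BJ)/def2-SVP, in electronic energy, lowers the barrier, counted from the reactant at its lowest located minimum, by 1.1 kcal/mol. The height of the barrier in the gas phase remains. Keeping the structures of the saddle point and of the minima on both sides as B3LYP-D3(BJ)/def2-SVP gave them, the barrier in electronic energy above the minimum at the reactant end of the path in the gas phase is 22.2 kcal/mol at B3LYP-D3(BJ)/def2-SVP, 21.3 kcal/mol at B3LYP-D3(BJ)/6-31G(d), 29.1 kcal/mol at M06-2X/6-31G(d), 30.3 kcal/mol at M06-2X/def2-TZVP and 29.9 kcal/mol at ωB97X-D/def2-SVP. The blind forecast of 19.0 kcal/mol for the barrier in electronic energy above the minimum at the reactant end of the path at ωB97X-D/def2-SVP//B3LYP-D3(BJ)/def2-SVP in the gas phase came out 10.9 kcal/mol too low. With the geometries unchanged, a better level, ωB97M-V/def2-TZVP, gives this step a barrier of 31.3 kcal/mol and a reaction energy of -1.9 kcal/mol.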